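In `[CH3:4][N:6]1CC(=O)[CH2:7]1` a four-membered ring holds a nitrogen atom, a carbonyl carbon and two methylene groups between them. N6 carries a methyl group, whose carbon is C4, and one of the ring methylenes, C7, stands between N6 and the carbonyl carbon. With its labels the step is written `O=C1C[N:6]([CH3:4])[CH2:7]1>>[O-]C1=[CH:7][N+:6](=[CH2:4])C1.[H][H]`. The hydrogen H4 sits on C4 and the hydrogen H7 sits on C7, so both reacting carbon atoms are direct neighbours of N6. C4-H4 breaks and C7-H7 breaks, while H4-H7 forms and leaves as `[H][H]`. In the drawn product `[CH2:4]=[N+:6]1[CH:7]=C([O-])C1` C4-N6 rises to a double bond, N6 bears a formal positive charge, the former carbonyl oxygen ends singly bonded and bears a formal negative charge, and C7 is now joined to the former carbonyl carbon by a double bond. The ring stays four-membered.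

The saddle point and the minima on both sides of it were optimised at B3LYP-D3(BJ)/def2-SVP; each other level enters as a single point on those structures. What remains open from the drawing is this: how high is the barrier for splitting off two hydrogens from two carbon atoms that share a nitrogen neighbour, what does the charged product cost, and how does each number depend on the level that is named with it?

A convention comes before any energy: barriers are counted from the minimum at the reactant end of the path; unless something else is named they are given in electronic energy, in the gas phase, at B3LYP-D3(BJ)/def2-SVP. For the climb to the saddle point, keeping the structures of the saddle point and of the minima on both sides as B3LYP-D3(BJ)/def2-SVP gave them, the barrier in electronic energy above the minimum at the reactant end of the path in the gas phase is 59.3 kcal/mol at B3LYP-D3(BJ)/def2-SVP, 67.1 kcal/mol at M06-2X/def2-TZVP and 67.1 kcal/mol at ωB97M-V/def2-TZVP.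

The reaction energies belong to the same set of structures. The geometry's own level yields a reaction energy of 38.4 kcal/mol in electronic energy between the minima at the two ends of the path at B3LYP-D3(BJ)/def2-SVP in the gas phase. Next stands a reaction energy of 41.2 kcal/mol in electronic energy between the minima at the two ends of the path at M06-2X/def2-TZVP//B3LYP-D3(BJ)/def2-SVP in the gas phase. The third value is a reaction energy of 44.5 kcal/mol in electronic energy between the minima at the two ends of the path at ωB97M-V/def2-TZVP//B3LYP-D3(BJ)/def2-SVP in the gas phase.

The shifts of the barrier are taken in the same order of levels. Set against B3LYP-D3(BJ)/def2-SVP, M06-2X/def2-TZVP//B3LYP-D3(BJ)/def2-SVP raises the barrier, counted from the minimum at the reactant end of the path, by 7.8 kcal/mol, both in electronic energy in the gas phase. Set against B3LYP-D3(BJ)/def2-SVP, ωB97M-V/def2-TZVP//B3LYP-D3(BJ)/def2-SVP raises the barrier, counted from the minimum at the reactant end of the path, by 7.8 kcal/mol, both in electronic energy in the gas phase.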